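The bonds at stake in `O=C[C@H]1[C@H](C(F)(F)F)[C@@H:6]2[CH:7]=[CH:5][C@H:8]1[N:9]=[N:3]2>>O=C[C@H]1[C@H](C(F)(F)F)[CH:6]=[CH:7][CH:5]=[CH:8]1.[N:9]#[N:3]` are C8-N9 and N3-C6, which break, and no two atoms that were apart become joined. N9 and N3 leave as dinitrogen, and N9-N3 rises to a triple bond. The reactant is built on a ring of six carbons that holds one carbon-carbon double bond, with an aldehyde group and a trifluoromethyl group on two neighbouring ring carbons. The carbon with the aldehyde group is joined to C8, and the carbon with the trifluoromethyl group is joined to C6. C8 and C6 each carry one hydrogen, and each is joined to one end of the ring double bond, C8 to C5 and C6 to C7. N9 sits on C8, N3 sits on C6, and in the reactant a double bond joins the two nitrogens. In the carbon ring, C6-C7 rises to a double bond, C8-C5 rises to a double bond, and C7-C5 drops to a single bond. C6 and C8 now bear a double bond where each held a nitrogen. A card (the numbers of one class's reactions, counted together) of this reaction's class rests on 49 reactions that we have computed ourselves; each is, as drawn, a retro-Diels-Alder loss of dinitrogen from the bridged adduct of an azine and an alkene or allene; all of them start from the adduct of 3-methyl-1,2,4,5-tetrazine, pyridazine or a 1,2,4-triazine, and a monosubstituted alkene, an (E)-1,2-disubstituted alkene, a 1,1-disubstituted or trisubstituted alkene, or a cyclopropene; in all they have 14 to 17 non-hydrogen atoms. Energies are electronic energies at ωB97M-V/def2-TZVP//B3LYP-D3(BJ)/def2-SVP in the gas phase; a barrier counts from the minimum at the reactant end of the path. The card's barriers: median 11.2 kcal/mol; eight in ten from 9.3 kcal/mol to 12.3 kcal/mol. Estimating each member by the median of all the others gives a mean absolute error of 1.3 kcal/mol, and 88% of the members come out within two kcal/mol. This reaction's own estimate, made without it, is 11.2 kcal/mol. Computed for this reaction itself, the barrier is 9.2 kcal/mol. This reaction's barrier falls at the lower edge of the span of eight of ten of the card's barriers, within 0.1 kcal/mol of that end. The estimate missed by 2.0 kcal/mol, too high; that is larger than the card's mean error of 1.3 kcal/mol. The card tells the two breaking bonds by their length: in each of its reactions the shorter one and the longer one; at the saddle point, the shorter breaking bond (N3-C6 here): between 1.77 Å and 1.82 Å in eight of ten of the card's reactions, 1.80 Å by the card's estimate, 1.81 Å in the calculation; the longer breaking bond (C8-N9 here): between 1.81 Å and 1.86 Å in eight of ten of the card's reactions, 1.83 Å by the card's estimate, 1.82 Å in the calculation.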